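`C1CC1[N+:1](=[CH2:9])[O-:4].CN(C)C(=O)C[C:7]#[CH:2]`

Two bonds have to form, C9-C7 and O4-C2, and the whole change is drawn in `C1CC1[N+:1](=[CH2:9])[O-:4].CN(C)C(=O)C[C:7]#[CH:2]>>CN(C)C(=O)C[C:7]1=[CH:2][O:4][N:1](C2CC2)[CH2:9]1`. As drawn, from left to right, this step is a 1,3-dipolar cycloaddition of a nitrone to an alkyne. I read the partners off the labels. N1 carries the cyclopropyl ring, a double bond to the methylene carbon C9, and a single bond to O4. The positive charge sits on N1 and the negative charge on O4. In the other partner, C7 and C2 share a triple bond. C2 is the terminal carbon with its hydrogen. C7 carries a methylene group that leads on to the dimethylamide group.

Now the right side of the drawing. The product has a five-membered ring. I walk round it: C7, C2, O4, N1, C9, and back to C7. C2 is bonded to O4 and keeps its hydrogen. C7 is bonded to C9 and keeps its side chain. N1 and O4 are neighbours on both sides of the drawing, and the cyclopropyl ring stays on N1. The product has no formal charges. C9-N1 drops to a single bond. C7-C2 is drawn triple on the left and double on the right. That is my list of bonds to watch.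

I need my conventions in place now. The setting, unless another is named: electronic energy, B3LYP-D3(BJ)/def2-SVP, the gas phase, with a barrier measured from the complex of the two partners. Bond orders are Wiberg bond orders in the IAO basis and charges are IAO charges.

I look at C9 and C7, and at O4 and C2. The point at 25% of the stretch of the path in which the bonds change has an electronic energy at B3LYP-D3(BJ)/def2-SVP in the gas phase of 14.6 kcal/mol above the complex of the two partners, with 2.39 Å for C9-C7 (bond order 0.16), 2.26 Å for O4-C2 (0.17).

Where does the transition state lie? The transition state is reached at 43% of the stretch of the path in which the bonds change.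

How high does it stand? In the calculation that is an 18.1 kcal/mol barrier above the complex of the two partners, in electronic energy at B3LYP-D3(BJ)/def2-SVP in the gas phase, set beside a 21.3 kcal/mol barrier above the complex of the two partners, in electronic energy at ωB97M-V/def2-TZVP//B3LYP-D3(BJ)/def2-SVP in the gas phase.

How far have the two forming bonds come there? Early or late is judged here by the bond orders: on average the two forming bonds have come 34% of their way at the transition state (early under 40%, late over 60%), which makes it early; the place on the way, in per cent of the stretch, is a second measure. The path runs in one stage.

Next I look again at C9-C7 and O4-C2. The point at 49% of the stretch of the path in which the bonds change has an electronic energy at B3LYP-D3(BJ)/def2-SVP in the gas phase of 17.4 kcal/mol above the complex of the two partners, with 2.08 Å for C9-C7 (bond order 0.46), 2.03 Å for O4-C2 (0.42).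

From the point at 49% of that stretch the energy has 54.3 kcal/mol yet to fall to the minimum at the product end of the path. The calculation gives a reaction energy of -36.9 kcal/mol between the minima at the two ends of the path, in electronic energy at B3LYP-D3(BJ)/def2-SVP in the gas phase.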